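We begin at the reactant end of the path, and we put the whole step on the board: `CCC[C:4]#[N+:9][CH2-:7].CCC[C:8]#[N:2]>>CCC[C:4]1=[N:9][CH2:7][N:2]=[C:8]1CCC`. On the left stand two molecules, and each carries a propyl chain. In the one with formal charges, the chain ends at C4, C4 is joined to N9 by a triple bond, and N9 is joined to C7, a methylene end. N9 carries the formal positive charge and C7 the formal negative charge. In the neutral molecule, the chain ends at C8, and C8 is joined to N2 by a triple bond. On the right stands one molecule with a five-membered ring, and we walk round it by label: C4, N9, C7, N2, C8, and back to C4. The propyl chains stay on C4 and C8, which are now neighbours in the ring. N9 sits between C4 and C7, and N2 sits between C8 and C7, so C7 is the one methylene of the ring. Comparing the two sides, we see that two bonds form: C4-C8 and C7-N2. C8-N2 and C4-N9 are each drawn triple on the left and double on the right. The right-hand side carries no formal charges.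

The step drawn here, read from left to right, is a 1,3-dipolar cycloaddition of a nitrile ylide to a cyano group.

Two conventions go on the board next, for everything that we write from here on. The level is B3LYP-D3(BJ)/def2-SVP in the gas phase, the energies are given in electronic energy and a barrier is counted from the complex of the two partners, unless something else is named. Also, by bond order is meant the Wiberg bond order in the IAO basis.

The pairs to watch are C4 with C8 and C7 with N2. How far apart do they stand at the opening of the stretch, and what bond order does each pair have there? The point at 1% of the stretch of the path in which the bonds change has an electronic energy at B3LYP-D3(BJ)/def2-SVP in the gas phase of 7.8 kcal/mol above the complex of the two partners, with 2.63 Å for C4-C8 (bond order 0.07), 2.86 Å for C7-N2 (0.04).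

Where does the transition state lie? The transition state is reached at 40% of the stretch of the path in which the bonds change.

How high does that saddle point stand? The calculation gives a 12.9 kcal/mol barrier above the complex of the two partners, in electronic energy at B3LYP-D3(BJ)/def2-SVP in the gas phase. Right beside it comes a 14.5 kcal/mol barrier above the complex of the two partners, in electronic energy at ωB97M-V/def2-TZVP//B3LYP-D3(BJ)/def2-SVP in the gas phase.

How far have the two forming bonds come at that saddle point? At the transition state the two forming bonds stand, on average, at 24% of their change in bond order; under 40% counts as early and over 60% as late, so it is early; the per cent of the stretch measures something else, the place on the way.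

The path has a single stage.

Near the close of the stretch, what lengths and bond orders do C4-C8 and C7-N2 have? The point at 99% of the stretch of the path in which the bonds change has an electronic energy at B3LYP-D3(BJ)/def2-SVP in the gas phase of 41.9 kcal/mol below the complex of the two partners, with 1.61 Å for C4-C8 (bond order 0.97), 1.52 Å for C7-N2 (0.97).

The path goes on beyond the point at 99% of that stretch: the energy there is still 12.2 kcal/mol above the minimum at the product end of the path. For the whole step we have a -54.1 kcal/mol reaction energy between the minima at the two ends of the path, in electronic energy at B3LYP-D3(BJ)/def2-SVP in the gas phase.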